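I start from the drawing: `CC[C:7]1=[CH:2][CH2:5][N:9]=[N:8][C@@H:3]1C>>CC/[C:7]([CH:2]=[CH2:5])=[CH:3]\C.[N:9]#[N:8]`. The forecaster's first thought was that this ring should come apart and let dinitrogen go. As drawn, from left to right, this step is a retro-Diels-Alder loss of dinitrogen from a 3,6-dihydropyridazine to a diene.

I read the ring for myself. The ring has six atoms. Going round it I meet C7, C2, C5, N9, N8 and C3. A double bond joins C7 and C2. Another joins N9 and N8. C5 is a methylene. C3 is a saturated carbon with a methyl group on it. C7 carries an ethyl group. C2 carries one hydrogen. Two bonds break: C5-N9 and C3-N8. C5-C2 rises to a double bond. C7-C3 rises to a double bond too. C2-C7 drops to a single bond. N8 and N9 leave as one triple-bonded molecule. That is the whole change, and I keep it in front of me.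

Now the forecast. The forecaster reasoned that the driving force would be very large. It argued that dinitrogen would be an exceptionally stable fragment to release. It thought the new diene would gain conjugation as well. The forecaster concluded that the transition state should sit early on the path. Both breaking bonds should still be short of full separation there. The two bonds should differ, in the forecaster's view. The forecaster reasoned that the methyl group would help C3 carry developing radical or positive character. It expected conjugation with the C7 and C2 unit to help as well. It mistakenly thought that a bare methylene like C5 should get no such help, though C5 is allylic too and lacks only the methyl group. So C3-N8 should stretch further than C5-N9. On the height, the forecaster reasoned that this loss of dinitrogen should be facile. It argued that the forming triple bond would already pay back some of the cost on the way up. It assumed that the alkyl groups on C3 and C7 would lower the barrier slightly further.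

Now the calculation. I take its numbers one at a time and write each down before the next. The calculation finds a single imaginary frequency of 526i cm-1. C5-N9 makes up 54% of the stretching of the two breaking bonds in the imaginary mode, and C3-N8 makes up 46% of the stretching of the two breaking bonds in the imaginary mode. Along the path the bonds change in one stage, and along the path C3-N8 and C5-N9 change together.

Take the bond at the methylene end. In the ring I find C5-N9 at 1.51 Å at the reactant end of the path. Along the path I reach C5-N9 at 1.81 Å at the transition state. The forecast of 2.02 Å for C5-N9 is 0.21 Å longer than the calculated value.

Next, the bond at the methyl-bearing carbon. The ring has C3-N8 at 1.52 Å at the reactant end of the path. The optimised saddle point structure gives C3-N8 at 1.85 Å at the transition state. The forecast of 2.22 Å for C3-N8 is 0.37 Å longer than the calculated value. C3-N8 at the transition state, 1.85 Å, is longer than C5-N9, 1.81 Å.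

Lengths are one measure. Bond orders are the other, and I commit to the pair of lengths before I go on. Bond orders are Wiberg bond orders in the IAO basis and charges are IAO charges, at B3LYP-D3(BJ)/def2-SVP. For the breaking pair, the bond order of C5-N9 at the transition state, 0.61, and that of C3-N8, 0.57, are about the same. Around the carbon chain I read a bond order of 1.28 for C5-C2 at the transition state, a bond order of 1.24 for C7-C3 and a bond order of 1.55 for C2-C7. Between the two nitrogens stands a bond order of 2.34 for N8-N9.

How far along is that? C5-N9 has covered 36% of the way to its product bond order. C3-N8 has covered 39% of the way to its product bond order. At the transition state, C3-N8 and C5-N9 are about equally far along. On average the two breaking bonds stand at 38% of their change in bond order at the transition state. The blind forecast that the transition state would be early holds: the saddle point is early.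

Now the energies. The level is ωB97M-V/def2-TZVP//B3LYP-D3(BJ)/def2-SVP in the gas phase and the energies are given in electronic energy, unless something else is named; a barrier is counted from the minimum at the reactant end of the path. For the whole step I note a reaction energy in electronic energy between the minima at the two ends of the path at ωB97M-V/def2-TZVP//B3LYP-D3(BJ)/def2-SVP in the gas phase that comes to -35.3 kcal/mol.

Then the climb. Keeping the structures of the saddle point and of the minima on both sides as B3LYP-D3(BJ)/def2-SVP gave them, the barrier in electronic energy above the minimum at the reactant end of the path in the gas phase is 8.5 kcal/mol at B3LYP-D3(BJ)/def2-SVP, 10.6 kcal/mol at M06-2X/def2-TZVP, 12.3 kcal/mol at PBE0-D3(BJ)/def2-SVP, 12.4 kcal/mol at ωB97X-D/6-311+G(d,p) and 11.8 kcal/mol at ωB97M-V/def2-TZVP. The blind forecast of 26.0 kcal/mol for the barrier in electronic energy above the minimum at the reactant end of the path at ωB97M-V/def2-TZVP//B3LYP-D3(BJ)/def2-SVP in the gas phase lies 14.2 kcal/mol over the calculated value.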